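Bromonitrile oxide, `Br[C:2]#[N+:6][O-:9]`, carries a bromine atom on C2. C2 is triply bonded to N6, and N6 bears O9, which holds the formal negative charge. The second molecule, `O=C(C1CC1)[CH:8]=[CH2:5]`, is a vinyl ketone: C8 is the alkene carbon that bears the carbonyl group, the carbonyl carbon bears a three-membered cyclopropyl ring, and C5 is a bare methylene end. Each molecule thus offers two reacting ends, and these can be joined in two ways. Two bonds form in either case, in one step. On the path named substituted carbon at oxygen, C2-C5 and O9-C8 are the new bonds, and the product is `O=C(C1CC1)[C@H:8]1[CH2:5][C:2](Br)=[N:6][O:9]1`, with O9 sitting on the carbon that bears the ketone. On the path named substituted carbon at carbon, C2-C8 and O9-C5 are the new bonds, and the product is `O=C(C1CC1)[C@@H:8]1[CH2:5][O:9][N:6]=[C:2]1Br`, with the bromine-bearing C2 standing next to the carbon that bears the ketone. Both products hold a five-membered ring built from C2, N6, O9, C5 and C8. In both, the triple bond C2-N6 of the starting molecule is drawn as a double bond, and the alkene bond between C5 and C8 is drawn as a single bond. In both transition states the ketone's carbonyl group is s-cis to the reacting C5-C8 double bond, and in each the reacting atoms form a ring of five atoms.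

From these structures alone, the forecaster reasoned that the ketone would leave the alkene electron poor. It reasoned that the terminal carbon C5 would be the electrophilic and accessible end. The forecaster mistook C2 for the nucleophilic terminus of the dipole, with the largest frontier orbital coefficient; in a nitrile oxide the nucleophilic terminus, with the larger HOMO coefficient, is the oxygen. On the forecaster's mistaken premise, pairing C2 with C5 should be the electronically favoured match. The forecaster also argued that the small oxygen should go onto the substituted carbon C8, while the bromine-bearing C2 should meet the bare methylene. That arrangement should keep the bromine away from the cyclopropyl ketone. The forecaster expected that the substituted carbon at oxygen path would have the lower barrier. The forecaster judged that a simple ketone and a bromine atom would set the gap between the two barriers, and it guessed a figure for that gap.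

Barriers are counted from the separated molecules; unless something else is named they are given in electronic energy, in the gas phase, at ωB97M-V/def2-TZVP//B3LYP-D3(BJ)/def2-SVP. The blind forecast that the substituted carbon at oxygen path would have the lower barrier holds: the barrier in electronic energy above the separated molecules at ωB97M-V/def2-TZVP//B3LYP-D3(BJ)/def2-SVP in the gas phase on the substituted carbon at oxygen path, 6.5 kcal/mol, is lower than that on the substituted carbon at carbon path, 8.1 kcal/mol. As for the size of the separation, the blind forecast of 3.0 kcal/mol for the gap by which the substituted carbon at oxygen path would lie below the other, both barriers taken in electronic energy above the separated molecules at ωB97M-V/def2-TZVP//B3LYP-D3(BJ)/def2-SVP in the gas phase, came out 1.4 kcal/mol too large, which counts as a hit. The barrier in electronic energy above the separated molecules at ωB97M-V/def2-TZVP//B3LYP-D3(BJ)/def2-SVP in the gas phase of the substituted carbon at oxygen path lies 1.6 kcal/mol below that of the substituted carbon at carbon path, and the substituted carbon at oxygen path is favoured over the substituted carbon at carbon path, of the paths computed.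

The structures at the two saddle points come next. Bond orders are Wiberg bond orders in the IAO basis and charges are IAO charges, at B3LYP-D3(BJ)/def2-SVP. The transition state is early in both paths. In the ring that places O9 on the ketone-bearing carbon, C2-C5 has made 26% of its change in bond order at the transition state of the substituted carbon at oxygen path, and O9-C8 has made 16% of its change in bond order. In the ring that places C2 on the ketone-bearing carbon, C2-C8 has made 24% of its change in bond order at the transition state of the substituted carbon at carbon path, and O9-C5 has made 26% of its change in bond order. For this pair of bonds, at the transition state of the substituted carbon at carbon path, O9-C5 and C2-C8 are about equally far along.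

The charges can be read in the same way, starting from the dipole. The two paths are about the same in the charge on C2 and the charge on O9, all at the transition state. The alkene carbons remain. The path that joins O9 to C8 shows -0.25 e on C5 at the transition state of the substituted carbon at oxygen path and -0.17 e on C8. The path that joins C2 to C8 shows -0.20 e on C5 at the transition state of the substituted carbon at carbon path and -0.21 e on C8.

Each path ends in its own five-membered ring, and for these two end points the reaction energy in electronic energy between the separate, relaxed molecules of the two sides at ωB97M-V/def2-TZVP//B3LYP-D3(BJ)/def2-SVP in the gas phase on the substituted carbon at oxygen path, -57.9 kcal/mol, is lower than that on the substituted carbon at carbon path, -55.2 kcal/mol. The same two transition states also come with a second pair of barrier values: the barrier in electronic energy above the separated molecules at B3LYP-D3(BJ)/def2-SVP in the gas phase on the substituted carbon at oxygen path, 1.6 kcal/mol, is lower than that on the substituted carbon at carbon path, 3.4 kcal/mol.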